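The forecaster saw only the structures, the bonds that change, the level, the medium and what was asked. No number of the calculation reached it. The reaction as drawn is `C/[CH:4]=[C:6](/C)N.C[C:9](=O)[NH2:5]>>C[C:9](=O)[C:6](C)(N)[CH:4](C)[NH2:5]`. Partner A is `C[C:9]([NH2:5])=O`, which bears N5 and C9, and partner B is `C/[CH:4]=[C:6](/C)N`, which bears C4 and C6.

What do the drawings show? C9 carries a methyl group, the carbonyl oxygen and N5. C4 and C6 are joined by a double bond. C6 also carries a methyl group and an amino group, and C4 carries a methyl group and a hydrogen. In the product C9 is bonded to C6 and N5 is bonded to C4. So C9-C6 forms, N5-C4 forms, C9-N5 breaks and C6-C4 drops to a single bond. The reacting atoms form a ring of four atoms at the transition state.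

What should such a step cost? The forecaster reasoned that an exchange through a ring of four atoms would be thermally disfavoured. It argued that the polarity would be mismatched as well. The forecaster thought that C4 would be the nucleophilic end of the enamine, and that it would have to accept a nucleophilic nitrogen. The forecaster expected C6 to be the less nucleophilic end, yet it would have to receive C9. The forecaster assumed that the carbon-nitrogen bond of the amide would be costly to break. All of these burdens should weigh on the barrier.

What should the transition state look like? The forecaster judged that the reaction should be close to balanced in energy. The forecaster inferred that the transition state should be central. The forecaster expected C9-N5 to be stretched past a single bond. N5-C4 should stand at a comparable distance, slightly longer.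

How high is the climb? Unless something else is named, an energy here is an electronic energy at ωB97M-V/def2-TZVP on geometries from B3LYP-D3(BJ)/def2-SVP in the gas phase, and a barrier is counted from the separated molecules. What do the two partners cost on the way to the saddle point? The 31.9 kcal/mol of electronic energy to distort partner A, the 24.7 kcal/mol of electronic energy to distort partner B and the electronic interaction energy of -2.6 kcal/mol between them add up to the barrier of 54.0 kcal/mol in electronic energy above the separated molecules at B3LYP-D3(BJ)/def2-SVP in the gas phase. For the height of the saddle point itself, keeping the structures of the saddle point and of the minima on both sides as B3LYP-D3(BJ)/def2-SVP gave them, the barrier in electronic energy above the separated molecules in the gas phase is 54.0 kcal/mol at B3LYP-D3(BJ)/def2-SVP, 59.2 kcal/mol at M06-2X/def2-TZVP and 57.9 kcal/mol at ωB97M-V/def2-TZVP. The blind forecast of 50.0 kcal/mol for the barrier in electronic energy above the separated molecules at ωB97M-V/def2-TZVP//B3LYP-D3(BJ)/def2-SVP in the gas phase lies 7.9 kcal/mol under the calculated value.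

What does the saddle point look like? The optimised structure has a single imaginary frequency of 634i cm-1. The new carbon-carbon bond appears with C9-C6 at 1.95 Å at the transition state, and the product end has C9-C6 at 1.55 Å at the product end of the path.

Where does the new nitrogen-carbon bond stand? The product end of the path has N5-C4 at 1.46 Å, and the saddle point has N5-C4 at 2.01 Å at the transition state. The forecast of 2.05 Å for N5-C4 is 0.04 Å longer than the calculated value and counts as a hit.

And the bond that breaks? The reactant end of the path has C9-N5 at 1.36 Å at the reactant end of the path, and the saddle point has C9-N5 at 1.54 Å at the transition state. The forecast of 1.95 Å for C9-N5 is 0.41 Å longer than the calculated value.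

Which way does charge run between the partners? By bond order is meant the Wiberg bond order in the IAO basis, by charge the IAO charge, at B3LYP-D3(BJ)/def2-SVP. The frontier orbitals give a direction: the gap from the HOMO of partner B to the LUMO of partner A at B3LYP-D3(BJ)/def2-SVP, 6.1 eV, is smaller than the gap from the HOMO of partner A to the LUMO of partner B at B3LYP-D3(BJ)/def2-SVP, 7.9 eV. Partner B has given up 0.14 e of charge at the transition state, and partner A has taken up 0.14 e of charge at the transition state. At C4 the path opens with a charge of -0.26 e on C4 at the reactant end of the path, and the saddle point has a charge of 0.06 e on C4 at the transition state.

How far has each bond come? The saddle point has C9-C6 with a bond order of 0.47, N5-C4 with a bond order of 0.41 and C9-N5 with a bond order of 0.84. The drawn double bond stands as C6-C4 with a bond order of 1.21. C9-C6 has made 50% of its change in bond order, and N5-C4 has made 40% of its change in bond order. C9-N5 has made 32% of its change in bond order. On average the three forming and breaking bonds stand at 41% of their change in bond order. Along the path the bonds change in one stage. The blind forecast that the transition state would be central holds: this is a central transition state.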